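Here is the reaction for today, `C/[N+:3]([CH2-:8])=[CH:1]/C#N.C[C:5]#[C:9]C=O>>C[N:3]1[CH2:8][C:9](C=O)=[C:5](C)[C@H:1]1C#N`. Two bonds have to be made, C1-C5 and C8-C9, and neither exists on the left. What has to break? No bond breaks outright, and C5-C9, a triple bond on the left, drops to a double bond.

Take the partners one at a time. The first is `[CH2-:8]/[N+:3](C)=[CH:1]\C#N`. You read it like this: N3 carries a methyl group and a formal positive charge, C8 is a methylene end with a formal negative charge, and N3 is double-bonded to C1, which carries one hydrogen and the cyano group. So the two carbons that take up new bonds, C8 and C1, are both attached to N3. The second partner is `C[C:5]#[C:9]C=O`. Its triple bond joins C5, which bears a methyl group, to C9, which bears the formyl group.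

Which end meets which? The labels tell you: C1 bonds to C5 and C8 bonds to C9. The carbon with the cyano group ends up attached to the carbon with the methyl group, and the methylene carbon to the carbon with the formyl group.

Now count round the product, `C[C:5]1=[C:9](C=O)[CH2:8][N:3](C)[C@@H:1]1C#N`: N3, C8, C9, C5, C1 and back to N3. That is a five-membered ring with one nitrogen. What has become of the formal charges? As drawn, N3 is neutral, with three single bonds: to its methyl group, to C8 and to C1. The ring double bond lies between C5 and C9. C1 is now a stereocentre, carrying hydrogen, the cyano group, N3 and C5.

How high is the pass from the two partners to that ring?

No structure was relaxed in a solvent: each number there rests on single points at the gas-phase geometries and is set against the gas phase; energies are electronic, at B3LYP-D3(BJ)/def2-SVP, the barrier counted from the complex of the two partners; 0.5 kcal/mol or less counts as about the same. The calculation gives this step a barrier of 8.5 kcal/mol in the gas phase. In the conductor-like model acetonitrile lowers the barrier by 2.9 kcal/mol and toluene lowers it by 1.5 kcal/mol. In SMD acetonitrile lowers the barrier by 2.2 kcal/mol and toluene lowers it by 0.7 kcal/mol. For toluene SMD leaves the barrier 0.8 kcal/mol above the conductor-like model's, the larger of the two gaps between the models. The charges are IAO charges. The labelled atoms are C1, the carbon with the cyano group; N3, the nitrogen with its methyl group; C8, the methylene end; C5, the alkyne carbon with the methyl group; and C9, the alkyne carbon with the formyl group: at them C1-C5 and C8-C9 form, and C5-C9 drops to a double bond. At the transition state the labelled atoms bear 0.25 e less charge, signs aside, than at the reactant end of the path. In every 100 steps computed alike whose labelled atoms bear over 0.10 e less charge, signs aside, at the transition state, acetonitrile in the conductor-like model lowers the barrier in 31, raises it in 33 and leaves it about the same in 36: this step belongs to the 31 with the lower barrier; in SMD acetonitrile lowers this step's barrier.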